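`C/[CH:1]=[CH:3]\CO.Clc1ccc([C:7](=[O:6])[O:9][OH:8])cc1`

I start with the drawing. C1 carries a methyl group, C3 carries a hydroxymethyl group, and C1 and C3 share a double bond. In the other molecule O8 holds H8 and is joined to O9. O9 sits on C7, which also bears O6 and a chlorinated benzene ring. I write the step out: `C/[CH:1]=[CH:3]\CO.Clc1ccc([C:7](=[O:6])[O:9][OH:8])cc1>>C[C@H:1]1[C@@H:3](CO)[O:8]1.Clc1ccc([C:7]([OH:6])=[O:9])cc1`.

The step drawn here, read from left to right, is an epoxidation of an alkene by a peracid (the Prilezhaev reaction).

I read the changes off the two sides. C1-O8 forms and C3-O8 forms, which closes a three-membered ring. O8-O9 breaks. O8-H8 breaks and H8-O6 forms. C1-C3 drops to a single bond. C7-O6 drops to a single bond, and O9-C7 rises to a double bond.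

How high should the barrier be? The forecaster reasoned that alkyl substitution would make the double bond a better nucleophile toward the electrophilic oxygen. It thought the hydroxymethyl group would partly offset that. It reasoned that the chlorine would make the peroxide oxygen more electrophilic and trim the barrier a bit. And how much energy should come out? The forecaster argued that a weak oxygen-oxygen bond would be traded for two strong carbon-oxygen bonds and a new oxygen-hydrogen bond. It expected the lost pi bond and the small ring to cost something, and it judged the trade strongly exothermic.

Now I need an energy, and I fix the terms first: unless something else is named, barriers are counted from the separated molecules and given in electronic energy, in the gas phase, at ωB97M-V/def2-TZVP//B3LYP-D3(BJ)/def2-SVP. The calculation gives a barrier that comes to 17.2 kcal/mol in electronic energy above the separated molecules at ωB97M-V/def2-TZVP//B3LYP-D3(BJ)/def2-SVP in the gas phase. The blind forecast of 15.0 kcal/mol for the barrier in electronic energy above the separated molecules at ωB97M-V/def2-TZVP//B3LYP-D3(BJ)/def2-SVP in the gas phase proved 2.2 kcal/mol too low.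

I go through the kinds of energy one at a time. Zero-point energy comes first, and I write down a barrier that comes to 17.1 kcal/mol in electronic energy with zero-point energy above the separated molecules at ωB97M-V/def2-TZVP//B3LYP-D3(BJ)/def2-SVP in the gas phase. At B3LYP-D3(BJ)/def2-SVP in the gas phase, electronic energy with zero-point energy in place of electronic energy moves the barrier, counted from the separated molecules, by 0.1 kcal/mol: the two values count as about the same.

The enthalpy of activation is the heat content of the saddle point minus that of the starting molecules, with zero-point and thermal energy added to the electronic energy. For this kind I note a barrier that comes to 16.9 kcal/mol in enthalpy above the separated molecules at ωB97M-V/def2-TZVP//B3LYP-D3(BJ)/def2-SVP in the gas phase.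

Free energy is next, and I record a barrier that comes to 28.8 kcal/mol in free energy (harmonic, 1 atm) above the separated molecules at ωB97M-V/def2-TZVP//B3LYP-D3(BJ)/def2-SVP in the gas phase. At B3LYP-D3(BJ)/def2-SVP in the gas phase, free energy (harmonic, 1 atm) in place of electronic energy raises the barrier, counted from the separated molecules, by 11.6 kcal/mol. With the low modes treated apart I take a barrier that comes to 30.2 kcal/mol in free energy (low modes after Grimme, 1 atm) above the separated molecules at ωB97M-V/def2-TZVP//B3LYP-D3(BJ)/def2-SVP in the gas phase. Then the standard state: I note a barrier that comes to 26.9 kcal/mol in free energy (harmonic, 1 M) above the separated molecules at ωB97M-V/def2-TZVP//B3LYP-D3(BJ)/def2-SVP in the gas phase. Both changes in one go leave a barrier that comes to 28.3 kcal/mol in free energy (low modes after Grimme, 1 M) above the separated molecules at ωB97M-V/def2-TZVP//B3LYP-D3(BJ)/def2-SVP in the gas phase.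

Where does the count begin? The two partners also form a complex, and from that minimum I count a barrier that comes to 23.8 kcal/mol in electronic energy above the complex of the two partners at ωB97M-V/def2-TZVP//B3LYP-D3(BJ)/def2-SVP in the gas phase. In free energy the same complex gives a barrier that comes to 23.7 kcal/mol in free energy (harmonic, 1 atm) above the complex of the two partners at ωB97M-V/def2-TZVP//B3LYP-D3(BJ)/def2-SVP in the gas phase. Counted from the complex of the two partners the barrier in electronic energy at B3LYP-D3(BJ)/def2-SVP in the gas phase is 10.4 kcal/mol higher than counted from the separated molecules. The depth of the complex is no sharp number here: in a double-zeta basis close partners borrow each other's basis functions, and that lowers both the complex and the transition state by a few kcal/mol against the separated molecules.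

Now I turn to where the step leads. The path has a reaction energy that comes to -62.4 kcal/mol in electronic energy between the minima at the two ends of the path at ωB97M-V/def2-TZVP//B3LYP-D3(BJ)/def2-SVP in the gas phase. I also note a reaction energy that comes to -63.0 kcal/mol in electronic energy between the minima at the two ends of the path at B3LYP-D3(BJ)/def2-SVP in the gas phase. The step shows a reaction energy that comes to -55.5 kcal/mol in electronic energy between the separate, relaxed molecules of the two sides at ωB97M-V/def2-TZVP//B3LYP-D3(BJ)/def2-SVP in the gas phase. The blind forecast of -52.0 kcal/mol for the reaction energy in electronic energy between the separate, relaxed molecules of the two sides at ωB97M-V/def2-TZVP//B3LYP-D3(BJ)/def2-SVP in the gas phase proved 3.5 kcal/mol too high.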